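Across `C=[C:1]([O:2]N)[NH:9][CH2:6]C>>C[CH2:6][O:2]N.C=[C:1]=[NH:9]`, C6-O2 forms. C6-N9 breaks, and C1-O2 breaks. Steps of two public data sets, computed anew, with the same pattern of forming, breaking and order-changing bonds between the same elements make up its class.

What is the reactant? `C=[C:1]([O:2]N)[NH:9][CH2:6]C` is an open chain built around C1, a carbon with three neighbours and no hydrogen. A double bond joins C1 to a terminal methylene carbon. The other two neighbours of C1 are O2 and N9. O2 carries an amino group. N9 carries one hydrogen and C6, the methylene carbon of an ethyl group, whose methyl group stays on C6 throughout.

Which atoms change partners? C6 is bonded to N9 in the reactant and to O2 in the product, so the ethyl group passes from nitrogen to oxygen. C1 gives up O2 and keeps N9. The amino group stays on O2, and the hydrogen stays on N9.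

What do the reacting atoms form at the saddle point? C1, O2, C6 and N9 make a ring of four atoms there, with C6-O2 as the forming side, C6-N9 and C1-O2 as the breaking sides, and N9-C1 as the fourth side.

What comes out? One molecule gives two. `C[CH2:6][O:2]N`, an ethoxyamine, holds the new C6-O2 bond, and O2 now stands between the ethyl group and the amino group. `C=[C:1]=[NH:9]` is a ketenimine: N9-C1 rises to a double bond, and C1 now bears two double bonds, one to the methylene carbon and one to N9.

Both barriers are electronic energies in the gas phase, counted from the minimum at the reactant end of the path, on geometries from B3LYP-D3(BJ)/def2-SVP. Between B3LYP/def2-SVP and B3LYP-D3(BJ)/def2-SVP this step's barrier moves by -1.0 kcal/mol: from 84.4 kcal/mol to 83.4 kcal/mol. In its class, 143 steps computed alike, the same change comes to -0.3 kcal/mol in the median and to between -1.0 kcal/mol and +0.3 kcal/mol in eight of ten: this step lies at the lower edge of that span. A small median move, -0.3 kcal/mol: what counts on a next step of this class computed alike is the allowance, 0.7 kcal/mol around the barrier at B3LYP/def2-SVP with the median added: it held in eight of ten or more of these steps. For this step too the sum came within the allowance: 84.1 kcal/mol, 0.7 kcal/mol from its barrier at B3LYP-D3(BJ)/def2-SVP; taken as it is, the barrier at B3LYP/def2-SVP misses that at B3LYP-D3(BJ)/def2-SVP by 1.0 kcal/mol; this step is itself among the 143 steps counted.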